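`C[C@H:1]1[CH2:2][C:7](=O)[O:6]1`

Which bonds among C1, C2, C7 and O6 have to be made and broken in `C[C@H:1]1[CH2:2][C:7](=O)[O:6]1>>C[CH:1]=[O:6].O=[C:7]=[CH2:2]`? As drawn, from left to right, this step is a [2+2] cycloreversion of a beta-lactone to a ketene and a carbonyl compound. The reactant holds a four-membered ring, closed in the sequence C1, C2, C7, O6 and back to C1. C1 is a ring carbon that bears a methyl group and one hydrogen; with C2 and O6 as its ring neighbours it has four different substituents, and it is the one stereocentre of the molecule, drawn with a defined configuration. C2 is a methylene carbon that links C1 to C7. C7 is the carbonyl carbon of the ester group: it carries an exocyclic oxygen by a double bond and has single bonds to C2 and O6. O6 is the ring oxygen of the ester group, with single bonds to C7 and C1. The methyl group and the carbonyl oxygen are the only substituents on the ring beyond its hydrogens. Two bonds break, and they lie opposite each other in the ring: C2-C1 and O6-C7. Each of the other two ring bonds, C2-C7 and C1-O6, rises to a double bond. No pair of atoms that starts apart becomes bonded in this step. The ring thus falls into two molecules. C1 now bears the methyl group, one hydrogen and O6 as the carbonyl oxygen of acetaldehyde, and its stereocentre is gone. C7 now bears C2 and its own oxygen by double bonds in ketene, with C2 as a methylene end. On geometries from B3LYP-D3(BJ)/def2-SVP throughout: electronic energies in the gas phase, with barriers from the reactant at its lowest located minimum. This step's barrier is 56.7 kcal/mol at M06-2X/def2-TZVP and 56.8 kcal/mol at ωB97M-V/def2-TZVP: it moves by +0.1 kcal/mol. Of its class 161 steps are computed alike: for them that move has a median of +0.7 kcal/mol, and eight of ten lie between +0.1 kcal/mol and +1.6 kcal/mol: this step lies at the lower edge of that span. In eight of ten or more of these steps the class's median, added to the barrier at M06-2X/def2-TZVP, gave the barrier at ωB97M-V/def2-TZVP to within 0.9 kcal/mol: on a next step of the class computed alike allow for that much. For this step the sum is 57.4 kcal/mol and the barrier at ωB97M-V/def2-TZVP 56.8 kcal/mol: 0.6 kcal/mol apart, within the allowance.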